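`O=[C:3]1[CH2:4][C@H:1](c2c(F)c(F)c(F)c(F)c2F)[O:8]1>>O=[C:3]=[O:8].Fc1c(F)c(F)c([CH:1]=[CH2:4])c(F)c1F`

`O=[C:3]1[CH2:4][C@H:1](c2ccncc2)[O:8]1>>O=[C:3]=[O:8].c1cc([CH:1]=[CH2:4])ccn1`

Each of the two reactions drawn here, read from left to right, is a loss of carbon dioxide from a beta-lactone ([2+2] cycloreversion to an alkene).

The single change between the two structures is the aryl group on C1: a benzene ring carrying five fluorines in the pentafluorophenyl member, a pyridine ring in the 4-pyridyl member. The rest of the drawing is shared. Each reactant holds a four-membered ring of three carbons and one oxygen, a cyclic ester. Going round it, C3 is the carbonyl carbon with its exocyclic oxygen, C4 is a methylene carbon, C1 carries one hydrogen and the aryl group, and O8 joins C1 back to C3. C1 is a stereocentre with a defined configuration in both reactants.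

In both members two ring bonds break, C4-C3 and C1-O8. The other two ring bonds stay in place: C4-C1 rises to a double bond, and O8-C3 rises to a double bond. The changed group sits directly on C1, a reacting atom. C1 is one end of a breaking bond and one end of the new double bond. In the pentafluorophenyl member, fluorine stands on each of the five ring carbons other than the one bonded to C1. In the 4-pyridyl member, the ring nitrogen lies across the ring from the carbon bonded to C1. The products are carbon dioxide, built from C3, O8 and the exocyclic oxygen, and a terminal alkene, built from C1 and C4, with C4 as its methylene end and the aryl group on C1.

Every barrier below is computed at B3LYP-D3(BJ)/def2-SVP in the gas phase; a barrier means, for both members, the height above the reactant at its lowest located minimum; no lower barrier is named where the two lie within 1.0 kcal/mol; no structure is optimised anew for the other kind of energy: geometries and harmonic frequencies are those of B3LYP-D3(BJ)/def2-SVP; 298.15 K and 1 atm, ideal gas, are the conditions of the free energies.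

The pentafluorophenyl member comes to a barrier of 34.1 kcal/mol in electronic energy, the 4-pyridyl member to one of 35.2 kcal/mol; the pentafluorophenyl member's is the lower by 1.1 kcal/mol.

In free energy one finds a barrier of 30.8 kcal/mol for the pentafluorophenyl member and of 32.1 kcal/mol for the 4-pyridyl member: the pentafluorophenyl member has the lower barrier, by 1.3 kcal/mol.

Between electronic energy and free energy the two barriers move by -3.3 kcal/mol (the pentafluorophenyl member) and -3.1 kcal/mol (the 4-pyridyl member); the 4-pyridyl member's barrier less the pentafluorophenyl member's makes a gap of +1.1 kcal/mol before the change and of +1.3 kcal/mol after, a move of 0.2 kcal/mol.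

With 196 pairs of 106 reactions of this class counted, barriers move by 3.1 kcal/mol in the median, gaps by 0.3 kcal/mol, each taken without its sign; in eight of ten pairs the gap moves by 0.7 kcal/mol at most; where the gap is called in electronic energy, in 151 pairs, the order holds in free energy in 142, turns in none and is too close to call in 9; the count takes in this pair too.

For a further pair of this class, the gap in electronic energy carries over to free energy as it is, within 0.7 kcal/mol in eight cases of ten; a barrier by itself moves by 3.1 kcal/mol in the median, at least twice as far as a gap (0.3 kcal/mol); what is counted is what the change of the kind of energy does to a pair's gap, not the error of the harmonic treatment.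

With 0.2 kcal/mol, the move of this pair's gap lies within the allowance of 0.7 kcal/mol; the order of the two holds, with the pentafluorophenyl member the lower in electronic energy as in free energy.

How often such an estimate holds was counted on some computed cases of the class; for further cases it may hold less often.

Outside that comparison, on the same geometries, the more reliable ωB97M-V/def2-TZVP gives electronic barriers of 41.4 kcal/mol for the pentafluorophenyl member and 42.0 kcal/mol for the 4-pyridyl member.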